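What could the forecaster see? It saw the two structures, the bonds that change, the level and the medium. It saw no number of the calculation. I begin from the same drawing.

The reaction as drawn is `C[C:5]1([CH:7]=O)C[CH2:8]1>>C[C@@H:5]1C[CH2:8][C:7]1=O`.

I read the reactant. C5 is a ring carbon, and it carries a methyl group and a formyl group. The formyl carbon is C7, which bears the oxygen and H7. The ring has three atoms: C5, C8 and one unlabelled methylene carbon.

I read the product. Its ring has four atoms: C5, the unlabelled methylene carbon, C8 and C7. C7 is now a ketone carbon. C5 keeps its methyl group and now bears the former H7.

So I can write down the changes. Two bonds form, C5-H7 and C8-C7. Two bonds break, C7-H7 and C5-C8. H7 moves from C7 to C5, and C8 moves from C5 to C7. That much is certain from the drawing alone.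

Now the forecaster's reasoning. The forecaster pictured a double shift, with H7 and C8 travelling in opposite directions. It reasoned that a neutral closed-shell molecule with no acid, base or catalyst would find such a shift demanding. The forecaster argued that H7 would have to pass through a three-centre arrangement while the carbon framework rearranged. It argued that C5-C8 would have to be substantially broken before C8 could reach C7. The forecaster concluded that the step would need a hard climb.

The forecaster then reasoned about the saddle point. It expected the hydrogen transfer to be the further advanced of the two events. It reasoned that C7-H7 would weaken as C7 became more substituted and cationic character built at C5. The forecaster reasoned that carbon migration would lag behind hydrogen migration. It expected C5-H7 to be short at the transition state, and it expected C8-C7 to be longer and less developed. The forecaster concluded that one advanced event and one lagging event would place the transition state midway between reactant and product.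

I turn to the calculation, and I take the height of the saddle point. Energies are given in electronic energy at ωB97M-V/def2-TZVP//B3LYP-D3(BJ)/def2-SVP in the gas phase, unless something else is named, and a barrier is counted from the minimum at the reactant end of the path. The barrier in electronic energy above the minimum at the reactant end of the path in the gas phase, always with the saddle point and the minima on both sides as optimised at B3LYP-D3(BJ)/def2-SVP, comes to 69.1 kcal/mol at B3LYP-D3(BJ)/def2-SVP, 74.5 kcal/mol at M06-2X/def2-TZVP and 71.0 kcal/mol at ωB97M-V/def2-TZVP. The blind forecast of 55.0 kcal/mol for the barrier in electronic energy above the minimum at the reactant end of the path at ωB97M-V/def2-TZVP//B3LYP-D3(BJ)/def2-SVP in the gas phase lies 16.0 kcal/mol under the calculated value.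

I want the balance of the whole step as well. The two ends of the path are separated by a -5.1 kcal/mol reaction energy in electronic energy between the minima at the two ends of the path at ωB97M-V/def2-TZVP//B3LYP-D3(BJ)/def2-SVP in the gas phase.

Now the geometry, one bond at a time. I take the new bond to hydrogen. The calculation has C5-H7 at 1.11 Å at the product end of the path and C5-H7 at 1.89 Å at the transition state. The forecast of 1.40 Å for C5-H7 is 0.49 Å shorter than the calculated value.

I move to the new carbon-carbon bond. The optimised structures have C8-C7 at 1.53 Å at the product end of the path and C8-C7 at 1.74 Å at the transition state. The forecast of 2.00 Å for C8-C7 is 0.26 Å longer than the calculated value.

The two breaking bonds remain. For the bond that H7 leaves, the computed path has C7-H7 at 1.13 Å at the reactant end of the path and C7-H7 at 1.17 Å at the transition state. For the bond in the three-membered ring, I find C5-C8 at 1.52 Å at the reactant end of the path and C5-C8 at 2.13 Å at the transition state.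

Lengths are one measure, and bond orders are another. Bond orders are Wiberg bond orders in the IAO basis and charges are IAO charges, at B3LYP-D3(BJ)/def2-SVP. The bond order of C5-H7 at the transition state, 0.15, is smaller than that of C8-C7, 0.66. The bond order of C5-C8 at the transition state, 0.21, is smaller than that of C7-H7, 0.69.

I put those on a common scale, starting with the hydrogen. C5-H7 has covered 16% of the way to its product bond order at the transition state, and C7-H7 has covered 23% of the way to its product bond order. Along the path C7-H7 and C5-H7 change together.

The carbon skeleton comes next. C8-C7 has covered 68% of the way to its product bond order at the transition state, and C5-C8 has covered 78% of the way to its product bond order. Along the path C5-C8 changes before C5-H7, and along the path C5-H7 lags behind C8-C7. The forecast that hydrogen transfer would be further advanced than carbon migration does not hold.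

Does the path divide into stages? The path has a single stage.

I need one figure for all four bonds. The four forming and breaking bonds have made 46% of their change in bond order on average at the transition state. On the position of the saddle point, the blind forecast that the transition state would be central holds: this is a central transition state.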